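The groups on and next to the reacting atoms can be read off the reaction as drawn: `[CH3:3][OH:1].c1ccc(/[CH:7]=[N:9]/c2ncco2)cc1>>[CH2:3]=[O:1].c1ccc([CH2:7][NH:9]c2ncco2)cc1`. The step drawn here, read from left to right, is an uncatalysed transfer of two hydrogens from an alcohol to an imine.

The alcohol is methanol, `[CH3:3][OH:1]`: its one carbon, C3, carries three hydrogens, H3 among them, and its oxygen, O1, carries H1. Beyond each other, C3 and O1 bear only hydrogen. The imine, `[CH:7](=[N:9]\c1ncco1)/c1ccccc1`, has its double bond between C7 and N9. C7 bears a phenyl ring and one hydrogen. N9 bears no hydrogen; its substituent is an oxazole ring of five atoms, three carbons, one nitrogen and one oxygen, attached to N9 through the ring carbon that stands between the ring nitrogen and the ring oxygen.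

The hydrogen on carbon passes to carbon: H3-C3 breaks and H3-C7 forms. The hydrogen on oxygen passes to nitrogen: O1-H1 breaks and H1-N9 forms. Between the heavy atoms, C3-O1 rises to a double bond and C7-N9 drops to a single bond. No bond forms between a heavy atom of the alcohol and a heavy atom of the imine, and neither the phenyl ring nor the oxazole ring changes a bond. The products are formaldehyde, `[CH2:3]=[O:1]`, with two hydrogens left on C3, and the amine `c1ccc([CH2:7][NH:9]c2ncco2)cc1`, whose C7 is now a methylene carbon between the phenyl ring and N9 and whose N9 now bears a hydrogen next to the oxazole ring.

On geometries from B3LYP-D3(BJ)/def2-SVP throughout: electronic energies in the gas phase, with barriers from the separated molecules. The barrier of this step: 22.4 kcal/mol at B3LYP-D3(BJ)/def2-SVP; 30.7 kcal/mol at ωB97M-V/def2-TZVP; the move, +8.3 kcal/mol. Over 50 steps of the class, computed alike, that change has a median of +10.6 kcal/mol; its middle eight tenths run from +10.3 kcal/mol to +12.3 kcal/mol: this step lies under the lower end of that span. In eight of ten or more of these steps the class's median, added to the barrier at B3LYP-D3(BJ)/def2-SVP, gave the barrier at ωB97M-V/def2-TZVP to within 1.7 kcal/mol: on a next step of the class computed alike allow for that much. For this step the sum is 33.0 kcal/mol and the barrier at ωB97M-V/def2-TZVP 30.7 kcal/mol: 2.3 kcal/mol apart, outside the allowance; with nothing added the two barriers lie 8.3 kcal/mol apart; this step is itself among the 50 steps counted.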